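I start with the step as drawn: `C/[C:4](=[CH:7]/[CH-:2][N+:10](CC#N)=[CH2:5])[CH3:8]>>C[C:4](/[CH:7]=[CH:2]\[N:10](CC#N)[CH3:5])=[CH2:8]`. C5 is a methylene end, double-bonded to N10. N10 carries the positive formal charge and also a chain that ends in a cyano group. C2 sits next to N10 and carries the negative formal charge. C2 is bonded to C7, and C7 is double-bonded to C4. C4 bears two carbons: an unlabelled methyl carbon and C8, the methyl carbon that holds H8. In the product, C5 is a methyl group on N10.

As drawn, from left to right, this step is a [1,6] shift of hydrogen from a methyl group, cis to the dipole on the far carbon of the vinyl group, to the methylene end of a vinyl azomethine ylide, giving an N-methyl-1-aminodiene.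

Now I tally the bonds. H8-C5 forms. H8-C8 breaks. C8-C4 rises to a double bond. C7-C2 rises to a double bond. C4-C7 drops to a single bond. N10-C5 drops to a single bond. Both formal charges are gone in the product.

I work from one set of structures: the saddle point and the minima on both sides, optimised at B3LYP-D3(BJ)/def2-SVP. Every other level is a single point on those structures. Three questions are open. How high is the barrier to moving H8 from C8 to C5? How far does that number differ from level to level? What reaction energy does each level give?

Unless the sentence names something else, read every energy as electronic energy at B3LYP-D3(BJ)/def2-SVP in the gas phase and every barrier as measured from the reactant at its lowest located minimum. I begin at the level of the structures, where the calculation arrives at a 6.0 kcal/mol barrier at B3LYP-D3(BJ)/def2-SVP in the gas phase, in electronic energy, above the reactant at its lowest located minimum. Now I take the other levels one at a time. The first brings a 6.5 kcal/mol barrier at PBE0-D3(BJ)/def2-TZVP//B3LYP-D3(BJ)/def2-SVP in the gas phase, in electronic energy, above the reactant at its lowest located minimum. The second brings an 8.0 kcal/mol barrier at ωB97M-V/def2-TZVP//B3LYP-D3(BJ)/def2-SVP in the gas phase, in electronic energy, above the reactant at its lowest located minimum. The third brings a 7.7 kcal/mol barrier at ωB97X-D/def2-TZVP//B3LYP-D3(BJ)/def2-SVP in the gas phase, in electronic energy, above the reactant at its lowest located minimum.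

Now the reaction energies, in the same order. I start with a reaction energy of -22.4 kcal/mol at B3LYP-D3(BJ)/def2-SVP in the gas phase, in electronic energy, between the reactant and the product, each at its lowest located minimum. Next comes a reaction energy of -21.8 kcal/mol at PBE0-D3(BJ)/def2-TZVP//B3LYP-D3(BJ)/def2-SVP in the gas phase, in electronic energy, between the reactant and the product, each at its lowest located minimum. Then I have a reaction energy of -27.8 kcal/mol at ωB97M-V/def2-TZVP//B3LYP-D3(BJ)/def2-SVP in the gas phase, in electronic energy, between the reactant and the product, each at its lowest located minimum. The last entry is a reaction energy of -26.3 kcal/mol at ωB97X-D/def2-TZVP//B3LYP-D3(BJ)/def2-SVP in the gas phase, in electronic energy, between the reactant and the product, each at its lowest located minimum.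

That leaves the barrier shifts, level by level. First, with B3LYP-D3(BJ)/def2-SVP as the reference, PBE0-D3(BJ)/def2-TZVP//B3LYP-D3(BJ)/def2-SVP moves the barrier, counted from the reactant at its lowest located minimum, by no more than 0.5 kcal/mol, in electronic energy in the gas phase: the two values count as about the same. Second, with B3LYP-D3(BJ)/def2-SVP as the reference, ωB97M-V/def2-TZVP//B3LYP-D3(BJ)/def2-SVP gives a barrier, counted from the reactant at its lowest located minimum, that is 2.0 kcal/mol higher, in electronic energy in the gas phase. Third, with B3LYP-D3(BJ)/def2-SVP as the reference, ωB97X-D/def2-TZVP//B3LYP-D3(BJ)/def2-SVP gives a barrier, counted from the reactant at its lowest located minimum, that is 1.7 kcal/mol higher, in electronic energy in the gas phase.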